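Student: How high is the barrier for the methyl shift in `C[NH+]1[CH-][C@@H]1CO`, and what does the saddle point look like?

Let us take it from the drawing, as a forecaster did who worked blind. That forecaster could see the two structures, the list of bonds that change, and the method that was going to be applied. It saw none of the calculated numbers. Here is the step with its labels: `OC[C@@H]1[NH+:9]([CH3:1])[CH-:6]1>>OC[C@@H]1[NH:9][C@@H:6]1[CH3:1]`. In the reactant a three-membered ring holds N9, C6 and a third carbon that carries the hydroxymethyl group. N9 bears a formal positive charge and the methyl carbon C1, and its ring neighbour C6 bears a formal negative charge. In the product both formal charges are gone and the methyl group stands on C6. C1-N9 breaks and C1-C6 forms, and the three reacting atoms make a ring of three at the transition state.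

Now the forecaster's line of thought. The forecaster reasoned that a negative carbon beside a positive nitrogen in a small ring should lie very high in energy. It reasoned that the product would shed both charges and trade a weaker carbon-nitrogen bond for a stronger carbon-carbon bond. The forecaster concluded that the step should release a great deal of energy, and that the transition state should therefore be early. It expected the breaking bond to be stretched only somewhat there, and it expected the forming bond to be long still. The forecaster thought that the lone pair on C6 could reach the methyl carbon without much distortion of the ring, so it expected the barrier to stay moderate. The hydroxymethyl group was thought to be a spectator that would shift the barrier only slightly.

What does the calculation give? Geometry comes before energy. The methyl group is held by C1-N9 measuring 1.46 Å in the reactant as the data set optimised it, and the new bond is seen as C1-C6 measuring 1.50 Å in the product as the data set optimised it. Between these two pictures stands the saddle point, where the calculation gives 1.78 Å for C1-N9 and 1.96 Å for C1-C6 at the transition state. For the electronic side a convention is needed: the bond orders are of Wiberg's kind, in the IAO basis and the charges are IAO charges, at B3LYP-D3(BJ)/def2-SVP on the data set's geometries. The calculation finds a C1-N9 bond order of 0.55 at the transition state and a C1-C6 bond order of 0.46. On how far each has come: C1-N9 has made 45% of its change in bond order, and C1-C6 has made 43% of its change in bond order. At the transition state, C1-N9 and C1-C6 are about equally far along. The charges tell where the electrons sit. The calculation gives C6 with a charge of -0.49 e in the reactant as the data set optimised it and N9 with a charge of -0.10 e. At the saddle point it gives C6 with a charge of -0.29 e at the transition state and N9 with a charge of -0.34 e.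

Now to your question on the energies, and a word on convention: the level is ωB97X-D3/def2-TZVP in the gas phase and the energies are given in enthalpy, unless something else is named; a barrier is counted from the reactant as the data set optimised it. The saddle point and the energies at ωB97X-D3/def2-TZVP come from the data set of Grambow, Pattanaik and Green, which checked that the motion of the imaginary mode fits the bonds that change and reports no path followed down from the saddle point; ours, on the data set's geometries, are the bond orders, the charges and any energy named at B3LYP-D3(BJ)/def2-SVP. The data set lists this step in the opposite direction: the side told here as the reactant is the one that it lists as the product, and the barrier told here is counted from the data set's own energies of the saddle point and of that side. For the methyl shift the calculation gives a 52.0 kcal/mol barrier in enthalpy at ωB97X-D3/def2-TZVP in the gas phase (above the reactant as the data set optimised it). For the balance of the two sides it gives a -58.6 kcal/mol reaction energy in enthalpy at ωB97X-D3/def2-TZVP in the gas phase (between the two sides as the data set optimised them). The way back has a 110.6 kcal/mol reverse barrier in enthalpy at ωB97X-D3/def2-TZVP in the gas phase (above the product as the data set optimised it).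

That leaves the comparison, item by item. On the barrier: the blind forecast of 21.0 kcal/mol for the barrier in enthalpy at ωB97X-D3/def2-TZVP in the gas phase (above the reactant as the data set optimised it) lies 31.0 kcal/mol under the calculated value. On the breaking bond: the blind forecast of 1.90 Å for C1-N9 at the transition state is 0.12 Å longer than the calculated value and counts as a hit. On the forming bond: the forecast of 2.20 Å for C1-C6 is 0.24 Å longer than the calculated value. On the position of the saddle point: the blind forecast that the transition state would be early does not hold: the transition state is central.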